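Seeing `O=c1o[cH:6][c:1](C(F)(F)F)[cH:2][cH:3]1.O=[N+]([O-])c1ccc([C:5]#[CH:9])cc1>>O=C1O[C@H:6]2[C:1](C(F)(F)F)=[CH:2][C@@H:3]1[C:5](c1ccc([N+](=O)[O-])cc1)=[CH:9]2`, the forecaster thought of the ring carbons C3, C2, C1 and C6 as a four-carbon diene unit that should add across the triple bond.

As drawn, from left to right, this step is a Diels-Alder reaction of a 2-pyrone with an alkyne.

Partner A is `O=c1[cH:3][cH:2][c:1](C(F)(F)F)[cH:6]o1`, which bears C1, C2, C3 and C6, and partner B is `[CH:9]#[C:5]c1ccc([N+](=O)[O-])cc1`, which bears C5 and C9.

The ring of partner A has six atoms. It holds the ring oxygen, the carbonyl carbon and the four carbons C3, C2, C1 and C6. C6 is bonded to the ring oxygen, C3 is bonded to the carbonyl carbon, and C1 carries the trifluoromethyl group. In partner B, C5 carries the nitrophenyl ring and C9 is the end of the alkyne, with its hydrogen. Two bonds form, C3-C5 and C6-C9, and none breaks. The product keeps the carbonyl group and the ring oxygen as a lactone bridge.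

The forecaster judged the electronic match poor. The lactone and the trifluoromethyl group should pull electron density out of the diene unit, and the nitrophenyl group should make the triple bond electron-poor as well. The forecaster reasoned that neither partner would be a good donor. It also thought that an alkyne would be a stiff partner. A barrier distinctly above that of a well-matched pair was therefore expected.

The two new bonds were expected to form unevenly. The forecaster mistook C6, next to the ring oxygen, for the most electron-rich end of the diene unit, which in this pyrone is C3. It reasoned that C9 would be the unencumbered and more electrophilic end of the alkyne. On its mistaken picture of the diene unit, C3 should be less nucleophilic next to the carbonyl group; C5, for its part, should be held back by its aryl group. The forecaster concluded that C6-C9 should be the shorter bond and that C3-C5 should lag. Both forming distances were expected to lie in an intermediate range, with substantial pyramidalisation needed and a product-like geometry not yet reached. The forecaster inferred that the transition state should be central.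

Now the saddle point itself. It has a single imaginary frequency of 502i cm-1, and the path runs in one stage. The optimised structure has C6-C9 measuring 1.94 Å at the transition state.

The forecast of 2.18 Å for C6-C9 was 0.24 Å too long.

The partner bond comes in with C3-C5 measuring 2.70 Å.

The forecast of 2.42 Å for C3-C5 was 0.28 Å too short.

For scale, the finished bonds have C3-C5 measuring 1.54 Å at the product end of the path and C6-C9 measuring 1.52 Å.

How far have the bonds come? The bond orders are of Wiberg's kind, in the IAO basis and the charges are IAO charges, at B3LYP-D3(BJ)/def2-SVP. The two new contacts show C3-C5 with a bond order of 0.17 at the transition state and C6-C9 with a bond order of 0.48. C3-C5 stands at 18% of its change in bond order, and C6-C9 stands at 48% of its change in bond order. The two forming bonds have made 33% of their change in bond order on average, and the structure has a synchronicity of 0.53 at the transition state.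

The blind forecast that the transition state would be central does not hold: the saddle point is early.

In the imaginary mode the motion is shared out unevenly: of the stretching of the two forming bonds in the imaginary mode, C6-C9 makes up 89%. Within the ring, the calculation has C2-C1 with a bond order of 1.39 at the transition state, C3-C2 with a bond order of 1.48 and C1-C6 with a bond order of 1.26. Between the alkyne carbons stands C5-C9 with a bond order of 2.37.

The frontier orbitals come next. Partner A has the HOMO of partner A at -7.3 eV at B3LYP-D3(BJ)/def2-SVP and the LUMO of partner A at -2.4 eV at B3LYP-D3(BJ)/def2-SVP. Partner B has the HOMO of partner B at -7.3 eV at B3LYP-D3(BJ)/def2-SVP and the LUMO of partner B at -2.8 eV at B3LYP-D3(BJ)/def2-SVP. The gap from the HOMO of partner B to the LUMO of partner A at B3LYP-D3(BJ)/def2-SVP, 4.9 eV, is larger than the gap from the HOMO of partner A to the LUMO of partner B at B3LYP-D3(BJ)/def2-SVP, 4.5 eV. At the saddle point, partner A has taken up 0.05 e of charge at the transition state, and partner B has given up 0.05 e of charge at the transition state.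

That leaves the energy. What follows is electronic energy at ωB97M-V/def2-TZVP on geometries from B3LYP-D3(BJ)/def2-SVP in the gas phase wherever nothing else is named, with each barrier counted from the complex of the two partners. Bending the two molecules into their shapes at the saddle point has a price: the electronic distortion energy of partner A at B3LYP-D3(BJ)/def2-SVP in the gas phase, 21.7 kcal/mol, is larger than that of partner B, 11.3 kcal/mol. Against that price stands an electronic interaction energy of -17.0 kcal/mol between the two distorted partners at the transition state at B3LYP-D3(BJ)/def2-SVP in the gas phase. The whole step ends with a -32.0 kcal/mol reaction energy in electronic energy between the minima at the two ends of the path at ωB97M-V/def2-TZVP//B3LYP-D3(BJ)/def2-SVP in the gas phase. For the climb, the calculation offers a barrier in electronic energy above the separated molecules at B3LYP-D3(BJ)/def2-SVP in the gas phase that comes to 15.9 kcal/mol. The figure to judge by is a barrier in electronic energy above the complex of the two partners at ωB97M-V/def2-TZVP//B3LYP-D3(BJ)/def2-SVP in the gas phase that comes to 30.8 kcal/mol.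

The blind forecast of 27.0 kcal/mol for the barrier in electronic energy above the complex of the two partners at ωB97M-V/def2-TZVP//B3LYP-D3(BJ)/def2-SVP in the gas phase was 3.8 kcal/mol too low.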